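I start with what is drawn. The diene is `Cl[C:9]1=[CH:7]C[CH:8]=[CH:5]1`, a ring of five atoms with a chlorine on C9. C9 is an inner carbon of the diene; its ends are C7 and C8. A methylene group joins these two ends. The partner is `O=[N+]([O-])[CH:4]=[CH2:3]`, with the nitro group on C4 and a plain methylene end at C3.

I commit to the bonds. C7-C3 forms and C8-C4 forms. C9-C5 rises to a double bond. C7-C9 drops to a single bond, C5-C8 drops to a single bond, and C3-C4 drops to a single bond. The reacting atoms make a ring of six atoms at the transition state, and the path is the endo one. The product is `O=[N+]([O-])[C@@H]1C[C@H]2C[C@@H]1C=C2Cl`.

Now the height, without a computer. The forecaster reasoned that the nitro group pulls electrons out of the alkene and brings its empty orbital down. It reasoned that a diene locked in its ring should react readily. The chlorine was thought to disturb the diene only slightly. The barrier should therefore be on the low side for a cycloaddition. For the reaction energy the forecaster argued that two pi bonds are traded for two sigma bonds, so heat should be released. It thought that the tension of the new bicycle and the nitro group's lost conjugation would take some of that back.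

I need a convention before any energy: the level is ωB97M-V/def2-TZVP//B3LYP-D3(BJ)/def2-SVP in the gas phase and the energies are given in electronic energy, unless something else is named; a barrier is counted from the separated molecules. For the saddle point I get a barrier of 10.0 kcal/mol in electronic energy above the separated molecules at ωB97M-V/def2-TZVP//B3LYP-D3(BJ)/def2-SVP in the gas phase. The blind forecast of 12.0 kcal/mol for the barrier in electronic energy above the separated molecules at ωB97M-V/def2-TZVP//B3LYP-D3(BJ)/def2-SVP in the gas phase lies 2.0 kcal/mol over the calculated value and counts as a hit. Across the whole step I find a -34.4 kcal/mol reaction energy in electronic energy between the separate, relaxed molecules of the two sides at ωB97M-V/def2-TZVP//B3LYP-D3(BJ)/def2-SVP in the gas phase. On that energy, the blind forecast of -30.0 kcal/mol for the reaction energy in electronic energy between the separate, relaxed molecules of the two sides at ωB97M-V/def2-TZVP//B3LYP-D3(BJ)/def2-SVP in the gas phase lies 4.4 kcal/mol over the calculated value.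

That is one barrier of several. I change the kind of energy, step by step. With zero-point energy the calculation has a barrier of 12.0 kcal/mol in electronic energy with zero-point energy above the separated molecules at ωB97M-V/def2-TZVP//B3LYP-D3(BJ)/def2-SVP in the gas phase. Next I note a barrier of 11.2 kcal/mol in enthalpy above the separated molecules at ωB97M-V/def2-TZVP//B3LYP-D3(BJ)/def2-SVP in the gas phase. The free energy of activation is the free energy of the transition state minus that of the chosen starting point, thermal and entropic terms included. Here this means a barrier of 25.4 kcal/mol in free energy (harmonic, 1 atm) above the separated molecules at ωB97M-V/def2-TZVP//B3LYP-D3(BJ)/def2-SVP in the gas phase. Treating the low modes differently, I arrive at a barrier of 25.7 kcal/mol in free energy (low modes after Grimme, 1 atm) above the separated molecules at ωB97M-V/def2-TZVP//B3LYP-D3(BJ)/def2-SVP in the gas phase. With the harmonic treatment and the other standard state I write down a barrier of 23.5 kcal/mol in free energy (harmonic, 1 M) above the separated molecules at ωB97M-V/def2-TZVP//B3LYP-D3(BJ)/def2-SVP in the gas phase.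

Now I move the starting point. The two partners form a complex, and from there the same saddle point has a barrier of 15.1 kcal/mol in electronic energy above the complex of the two partners at ωB97M-V/def2-TZVP//B3LYP-D3(BJ)/def2-SVP in the gas phase.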